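`N#Cc1ccc([N:7]=[N+:6]=[N-:8])cc1.C[CH:3]=[CH2:5]>>C[C@H:3]1[N:8]=[N:6][N:7](c2ccc(C#N)cc2)[CH2:5]1`

`N#Cc1ccc([N:7]=[N+:6]=[N-:8])cc1.O=[N+]([O-])[CH:3]=[CH2:5]>>N#Cc1ccc([N:7]2[N:6]=[N:8][C@H:3]([N+](=O)[O-])[CH2:5]2)cc1`

Taken from left to right as drawn, each of the two reactions is a 1,3-dipolar cycloaddition of an azide to an alkene.

The single change between the two reactions is the group on C3: a methyl group in the methyl member and a nitro group, attached through its nitrogen, in the nitro member. On the left-hand side of each reaction stand two separate molecules. One is para-cyanophenyl azide, a chain of three nitrogens, N7, N6 and N8, with N7 bonded to the benzene ring. The other is an alkene with the double bond C5-C3: propene in the methyl member, nitroethene in the nitro member. C5 is its methylene end, and C3 bears the changed group. On the right-hand side of each reaction stands one molecule, with a ring of five atoms running N7, N6, N8, C3, C5. The right-hand side has two bonds that the left-hand side has not: N7-C5 and N8-C3. No pair of atoms bonded on the left-hand side is parted on the right-hand side. C5-C3 drops to a single bond, N7-N6 drops to a single bond, and the formal charges on N6 and N8 are gone. The changed group stands directly on C3, an atom whose bonds change: on an alkene carbon on the left-hand side, on a ring carbon bonded to N8 on the right-hand side.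

Two reaction energies within 1.0 kcal/mol of each other are too close to call; otherwise the more negative one is named as the lower; a reaction energy is, for both members, the difference between the separate, relaxed molecules of the two sides, left-hand side subtracted from right-hand side; the same structures, those optimised at B3LYP-D3(BJ)/def2-SVP, are used at both levels; the reaction energies compared are electronic ones, for the gas phase.

At B3LYP-D3(BJ)/def2-SVP, -30.4 kcal/mol is computed as the reaction energy of the methyl member, -26.7 kcal/mol as that of the nitro member; the methyl member's reaction energy is the lower of the two, by 3.7 kcal/mol.

The reaction energies at ωB97M-V/def2-TZVP are -32.8 kcal/mol (the methyl member) and -28.9 kcal/mol (the nitro member); the two differ by 3.9 kcal/mol, with the methyl member the lower.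

The difference, the nitro member's reaction energy less the methyl member's, is itself a reaction energy: that of a formal exchange, the nitro member's reaction run forwards and the methyl member's run backwards.

Putting ωB97M-V/def2-TZVP in place of B3LYP-D3(BJ)/def2-SVP shifts the methyl member's reaction energy by -2.4 kcal/mol and the nitro member's by -2.2 kcal/mol; with its sign, the difference is +3.7 kcal/mol before and +3.9 kcal/mol after the change, 0.2 kcal/mol apart.

In this class, where 837 pairs of 758 reactions are counted, by size, reaction energies shift by 2.8 kcal/mol in the median and differences change by 0.4 kcal/mol; eight in ten differences change by no more than 1.0 kcal/mol; 574 pairs can be ranked at B3LYP-D3(BJ)/def2-SVP, and at ωB97M-V/def2-TZVP the ranking is unchanged in 482, reversed in 3 and lost, as too close, in 89; this pair is one of the pairs counted for the class.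

On a further pair from this class, no correction is applied: the difference at B3LYP-D3(BJ)/def2-SVP is taken over at ωB97M-V/def2-TZVP, and eight times out of ten that misses by 1.0 kcal/mol or less; the lower member stays the lower in 482 of 574 pairs that can be ranked; a difference changes by 0.4 kcal/mol in the median, a reaction energy on its own shifts by 2.8 kcal/mol: at least twice as much; the counts compare one setting with the other and give no verdict on either level.

This pair's own difference changes by 0.2 kcal/mol between the two settings, within the rule's 1.0 kcal/mol; the ranking is the same both times: the methyl member lies lower at B3LYP-D3(BJ)/def2-SVP and at ωB97M-V/def2-TZVP.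

How often such an estimate holds was counted on some computed cases of the class; for further cases it may hold less often.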